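Take this reaction, and start with the groups you can read off the drawing: `C[C:7](=[CH2:6])[O:1][CH2:4]/[CH:5]=[CH:8]/c1ccoc1>>C[C:7]([CH2:6][C@H:8](c1ccoc1)[CH:5]=[CH2:4])=[O:1]`. What sits on the reacting atoms? On the left, C7 carries a methyl group, a double bond to the methylene end C6, and the ether oxygen O1. O1 is bonded in turn to C4, a methylene carbon. C4 is bonded to C5, and C5 is joined by a trans double bond to C8. C8 carries a furan ring, attached through a ring carbon that is not bonded to the ring oxygen. You are looking at two carbon-carbon double bonds held apart by an ether link, and the chain runs C6, C7, O1, C4, C5, C8, with C6 and C8 at its two ends.

What does the right-hand side show? It is one molecule with the same atoms, rearranged. C8 now holds the furan ring, a hydrogen, C5 and C6, four different groups, and the drawing gives it one configuration. C7 is a ketone carbon that keeps its methyl group, and C5 and C4 make up a terminal vinyl group. O1 ends up as the ketone oxygen on C7, the atom it was bonded to from the start. Which bonds must change to get there? In the same step, C6-C8 forms and O1-C4 breaks, and the double bonds shift along the chain. The furan ring and the methyl group stay on the same carbons on both sides of the arrow. At the saddle point the reacting atoms form a ring of six atoms, and the shape of that ring is a boat.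

Each number in a solvent rests on single points at the gas-phase geometries, in electronic energy at B3LYP-D3(BJ)/def2-SVP, and is set against the gas phase; the barrier is counted from the minimum at the reactant end of the path; up to 0.5 kcal/mol counts as about the same. The calculation finds a barrier of 28.0 kcal/mol in the gas phase for this step. The saddle point is the boat-shaped ring of C6, C7, O1, C4, C5 and C8. In acetonitrile the conductor-like model lowers the barrier by 1.7 kcal/mol and SMD lowers it by 0.9 kcal/mol. In toluene the conductor-like model lowers the barrier by 0.9 kcal/mol and SMD lowers it by 0.4 kcal/mol: the second counts as about the same as in the gas phase. In the conductor-like model the barrier comes out 0.8 kcal/mol lower in acetonitrile than in toluene. The charges are IAO charges. The labelled atoms are O1, C4, C5, C6, C7 and C8 as drawn: at them C6-C8 forms, O1-C4 breaks, C7-O1 and C4-C5 rise to double bonds, and C6-C7 and C5-C8 drop to single bonds. Signs aside, the labelled atoms bear 0.19 e more charge at the transition state than at the reactant end of the path. In every 100 steps computed alike whose labelled atoms bear over 0.10 e more charge, signs aside, at the transition state, acetonitrile in the conductor-like model lowers the barrier in 64, raises it in 16 and leaves it about the same in 20: this step belongs to the 64 with the lower barrier; in SMD acetonitrile lowers this step's barrier.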